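Which bonds have to be made and broken, by atom label, is read from the drawn reaction: `C[S@:8](=[N:7]S(=O)(=O)c1ccco1)[C:9](C)(C)[CH3:5]>>C[S:8][NH:7]S(=O)(=O)c1ccco1.C[C:9](C)=[CH2:5]`. The step drawn here, read from left to right, is a syn elimination of a sulfilimine over five centres, the nitrogen taking the beta hydrogen, giving an alkene and a sulfenamide. On the product side H5-N7 is a new bond, while H5-C5 and C9-S8 are gone. C5-C9, a single bond in the reactant, rises to a double bond in the alkene. The bond between sulfur and nitrogen is drawn double on the left and single on the right. The reactant is a neutral sulfilimine, and no atom in any of the three species is drawn with a formal charge. Its sulfur, S8, carries a tert-butyl group through C9 and is a stereocentre as drawn, with its configuration written into the structure; the sulfenamide shows no stereo mark at S8. C9 is the quaternary carbon of that tert-butyl group, C5 is one of its three methyl carbons, and H5 is one of the three hydrogens on C5. N7 bears no hydrogen in the reactant and carries a sulfonyl group that ends in a furan ring. On the right stand two separate molecules. One is the sulfenamide, in which S8 is divalent and N7 holds the former H5. The other is the alkene, a hydrocarbon of four carbons: C5 is its terminal methylene carbon, and C9 bears the two remaining methyl groups of the former tert-butyl group. Everything here is at B3LYP-D3(BJ)/def2-SVP in the gas phase, the geometries and harmonic frequencies too; throughout this class one molecule becomes two; for both reaction energies the reactant side's energy is taken off the product side's: a difference between the separate, relaxed molecules of the two sides; free energies are for ideal gases at 298.15 K, each species at 1 atm. This step's reaction energy: 0.2 kcal/mol in electronic energy, -15.1 kcal/mol in free energy; the correction is -15.3 kcal/mol. One molecule ends as two, so vibration has turned into free motion: the entropy term alone comes to -13.4 kcal/mol; the rest of the correction, -1.9 kcal/mol, is zero-point energy and thermal enthalpy. Taking every class together, over 8,144 computed steps in which one molecule becomes two, none larger than 24 non-hydrogen atoms, the correction has a median of -15.1 kcal/mol, and four in five lie between -17.1 kcal/mol and -13.3 kcal/mol; where no class is known, take 15.1 kcal/mol off the electronic reaction energy and keep a margin of 2.0 kcal/mol. That margin comes from the steps counted, most of which lose a small molecule, and does not hold for every class: many steps that split a molecule take off about 18 kcal/mol. Among 39 counted steps of this class the median correction is -14.2 kcal/mol; -15.4 kcal/mol to -13.5 kcal/mol holds four in five; this step lies inside that range. The reaction energy in free energy of a further step of this class is estimated by its electronic reaction energy less 14.2 kcal/mol, the margin being 1.2 kcal/mol (how far that range reaches from its median); the two margins come from how far the corrections scatter; the error of the level itself is in neither. Worked on this step, the rule by the count of molecules gives -14.9 kcal/mol; computed: -15.1 kcal/mol; 0.2 kcal/mol apart, inside the count's margin of 2.0 kcal/mol. With the class known, 0.2 kcal/mol less 14.2 kcal/mol comes to -14.0 kcal/mol, which leaves 1.1 kcal/mol to the computed -15.1 kcal/mol, inside the class's margin of 1.2 kcal/mol; here the coarser rule comes nearer.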